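Notes to self, the bonds to make and break in `CN(C)C(=O)[C:9]1=[CH:3][CH2:2][CH2:4]1>>CN(C)C(=O)[C:9]([CH:3]=[CH2:2])=[CH2:4]`: C2-C4 breaks, C2-C3 rises to a double bond, C9-C4 rises to a double bond, and C3-C9 drops to a single bond. The step drawn here, read from left to right, is an electrocyclic ring opening of a cyclobutene.

Start with the reactant. Walk the ring as drawn: C9, C3, C2, C4, then back to C9, four ring atoms in all. C9 and C3 carry the one ring double bond. C2 and C4 are the two saturated ring carbons, each a methylene with two hydrogens, and the bond between them, C2-C4, lies across the ring from C3-C9. The one substituent is a dimethylamide group, attached through its carbonyl carbon to C9. C9 has no hydrogen of its own, and C3 bears one hydrogen and nothing else beyond the ring. The amide nitrogen bears two methyl groups. The carbonyl group, the nitrogen and the bond from C9 to the carbonyl carbon are drawn unchanged on both sides of the arrow. Reactant and product are isomers, and no hydrogen changes its carbon: C2 and C4 keep two each, C3 keeps its one.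

In the product the ring is gone. C2 and C4 are now methylene ends, C2 doubly bonded to C3 and C4 doubly bonded to C9. C9 keeps the dimethylamide group, and C3-C9 links the two new double bonds.

On geometries from B3LYP-D3(BJ)/def2-SVP throughout: electronic energies in the gas phase, with barriers from the reactant at its lowest located minimum. -2.2 kcal/mol: by so much this step's barrier moves from B3LYP-D3(BJ)/def2-SVP, 35.8 kcal/mol, to B3LYP-D3(BJ)/def2-TZVP, 33.6 kcal/mol. Eight of ten of the 208 steps of its class computed alike show a move between -2.4 kcal/mol and -1.6 kcal/mol, with a median of -2.1 kcal/mol: this step lies inside that span. A next step of this class computed alike: its barrier at B3LYP-D3(BJ)/def2-SVP plus the class's median, give or take 0.5 kcal/mol, is what to expect at B3LYP-D3(BJ)/def2-TZVP: it held in eight of ten or more of these steps. Tried on this step: 33.7 kcal/mol expected, 33.6 kcal/mol found at B3LYP-D3(BJ)/def2-TZVP: off by 0.1 kcal/mol, inside the allowance.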